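`C1CC1[N+:7](=[CH2:4])[O-:8].CO/[CH:6]=[CH:1]/C#N`

Five atoms make the ring of reacting atoms at the saddle point, C4, N7, O8, C1 and C6, and the step that brings them there is `C1CC1[N+:7](=[CH2:4])[O-:8].CO/[CH:6]=[CH:1]/C#N>>CO[C@@H:6]1[CH2:4][N:7](C2CC2)[O:8][C@H:1]1C#N`. As drawn, from left to right, this step is a 1,3-dipolar cycloaddition of a nitrone to an alkene. Reading the left side: C4 is the methylene end of the carbon-nitrogen double bond, N7 carries the cyclopropyl group and the formal plus charge, and O8 carries the formal minus charge. On the alkene, C6 bears the methoxy group and C1 the cyano group. Two bonds form, C4-C6 and O8-C1. C4-N7 drops to a single bond, and C6-C1 drops to a single bond. In the product, N7 holds the cyclopropyl group, C6 the methoxy group and C1 the cyano group, and C4, N7, O8, C1 and C6 make up a five-membered ring. The saddle point is the exo one, with the cyano group as the reference group.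

Note for later: the saddle point and the minima on both sides were optimised at B3LYP-D3(BJ)/def2-SVP in the gas phase, and every other level below is a single point on those structures. What is open? How high does the saddle point stand above the separated molecules at the level of the optimisation? How far does that number differ at each of the other levels? And what does each level give for the reaction energy?

Unless something else is named, an energy here is an electronic energy at B3LYP-D3(BJ)/def2-SVP in the gas phase and a barrier is counted from the separated molecules. Start with the structures as optimised, where the calculation gives a barrier of 12.0 kcal/mol above the separated molecules, in electronic energy at B3LYP-D3(BJ)/def2-SVP in the gas phase. For the whole step, the same calculation has a reaction energy that comes to -19.3 kcal/mol between the separate, relaxed molecules of the two sides, in electronic energy at B3LYP-D3(BJ)/def2-SVP in the gas phase.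

Now the single points. The first one assigns the saddle point a barrier of 17.2 kcal/mol above the separated molecules, in electronic energy at M06-2X/6-311+G(d,p)//B3LYP-D3(BJ)/def2-SVP in the gas phase. For the whole step it has a reaction energy that comes to -25.3 kcal/mol between the separate, relaxed molecules of the two sides, in electronic energy at M06-2X/6-311+G(d,p)//B3LYP-D3(BJ)/def2-SVP in the gas phase. In electronic energy in the gas phase, the change from B3LYP-D3(BJ)/def2-SVP to M06-2X/6-311+G(d,p)//B3LYP-D3(BJ)/def2-SVP raises the barrier, counted from the separated molecules, by 5.2 kcal/mol.

One more single point to go through. It assigns the saddle point a barrier of 18.9 kcal/mol above the separated molecules, in electronic energy at ωB97X-D/def2-TZVP//B3LYP-D3(BJ)/def2-SVP in the gas phase. For the whole step it has a reaction energy that comes to -21.6 kcal/mol between the separate, relaxed molecules of the two sides, in electronic energy at ωB97X-D/def2-TZVP//B3LYP-D3(BJ)/def2-SVP in the gas phase. In electronic energy in the gas phase, the change from B3LYP-D3(BJ)/def2-SVP to ωB97X-D/def2-TZVP//B3LYP-D3(BJ)/def2-SVP raises the barrier, counted from the separated molecules, by 6.9 kcal/mol.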